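The bonds to be made in `C[CH:6]=[C:4]=O.CC[CH:7]=[O:2]>>CC[C@@H:7]1[C@H:6](C)[C:4](=O)[O:2]1` are C6-C7 and C4-O2, and the double bonds C6-C4 and C7-O2 each give up one of their two bonds. As drawn, from left to right, this step is a [2+2] cycloaddition of a ketene with a carbonyl compound to a beta-lactone.

The ketene is a cumulated chain: C6 is double-bonded to C4, and C4 is double-bonded in turn to an oxygen atom that carries no label. C6 bears a methyl group and one hydrogen. C4 bears neither hydrogen nor carbon substituent beyond C6. The aldehyde is a chain of three carbons that ends in its carbonyl group: C7 is double-bonded to O2 and bears an ethyl group and one hydrogen. Each molecule brings one double bond to the reaction. The new bond C6-C7 joins the methyl-bearing carbon of the ketene to the carbonyl carbon of the aldehyde. The new bond C4-O2 joins the carbonyl carbon of the ketene to the aldehyde oxygen. C6-C4 drops to a single bond, and C7-O2 drops to a single bond. The unlabelled oxygen stands outside the list of changing bonds and keeps its double bond to C4. All the heavy atoms of both molecules are present in the product, which is a single molecule. New in it is a four-membered ring of O2, C4, C6 and C7. C4 is now a ring carbonyl carbon, O2 is the ring oxygen, and C6 and C7 are both stereocentres as drawn, C6 with its methyl group and C7 with its ethyl group.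

Counted from the separated molecules; in this class two molecules meet at the saddle point; all at B3LYP-D3(BJ)/def2-SVP in the gas phase, the geometries and harmonic frequencies too. Vibrations keep half a quantum each even at absolute zero: the zero-point energy; its change on the way to the saddle point goes into the barrier. 20.3 kcal/mol in electronic energy, 21.9 kcal/mol with zero-point energy: a correction of +1.6 kcal/mol. In the 380 reactions counted for this class the median correction is +1.6 kcal/mol, four in five from +1.2 kcal/mol to +1.9 kcal/mol. Adding 1.6 kcal/mol to the electronic barrier of each of these reactions gave the one with zero-point energy to within 0.4 kcal/mol in at least four cases in five: the margin to keep. Here: 20.3 kcal/mol plus 1.6 kcal/mol makes 21.9 kcal/mol, against 21.9 kcal/mol computed: 0.0 kcal/mol apart, inside the margin.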